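The bonds of this step change in a ring of four reacting atoms at the saddle point of `[H][H].NNN=[C:6]=[O:1]>>NN/N=[CH:6]/[OH:1]`. In this step, as in every member of its class, a carbon-hydrogen bond forms, a hydrogen-oxygen bond forms, a hydrogen-hydrogen bond breaks and a carbon-oxygen double bond becomes a single bond; the members are steps that start from two molecules, all from a public data set and recomputed here. The sorting looks at the changing bonds and at which of them share an atom, at nothing beyond in the molecules; the members hold up to 9 non-hydrogen atoms. One molecule is plain hydrogen, Ha and Hb joined by a single bond and bearing nothing else. The other is a short open chain of three nitrogen atoms. At one end stands an amino nitrogen with its two hydrogens; the middle nitrogen bears one hydrogen; the third nitrogen bears none and is joined to C6 by a double bond. C6 is joined to O1 by a second double bond. C6 has two neighbours and bears no hydrogen, and O1 has C6 as its one neighbour. The ring at the saddle point holds Ha and Hb from the hydrogen molecule, with C6 and O1 from the chain molecule, the two ends of the carbon-oxygen double bond. Ha-Hb breaks. Hb ends on the carbon, where C6-Hb is a new bond. Ha ends on the oxygen, where O1-Ha is a new bond. C6-O1 drops to a single bond. What is new in the product is a hydroxyl group on C6, and a hydrogen beside it on the same carbon, which keeps its double bond to the chain nitrogen. Both barriers count from the separated molecules, at B3LYP-D3(BJ)/def2-SVP, with geometries and harmonic frequencies of that level, as ideal gases at 298.15 K and 1 atm each; in this class two molecules meet at the saddle point. Zero-point energy, thermal enthalpy and entropy all change on the way up; the first two changes, and minus the temperature times the third, make the electronic barrier a free energy of activation. In electronic energy the barrier is 64.1 kcal/mol, in free energy 72.9 kcal/mol: this step's correction comes to +8.8 kcal/mol. By itself the entropy term is +8.8 kcal/mol: two molecules that moved freely are one unit at the saddle point, and that motion is now vibration. +8.9 kcal/mol is the median correction over 44 of the class's steps, and +8.0 kcal/mol to +10.2 kcal/mol holds four in five of them; the step told here lies inside that range. An estimate for a further step of the class: its electronic barrier and 8.9 kcal/mol on top, give or take 1.3 kcal/mol; at least four counted steps in five bear that out. Applied here the rule yields 73.0 kcal/mol, the calculation 72.9 kcal/mol; that leaves 0.1 kcal/mol, which is inside the margin.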